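The question is which bonds change in `C[C:4]1=[C:5](C=O)[C@@:6]2(C(F)(F)F)[C:11](=O)[O:2][C@@H:7]1[CH:1]=[CH:10]2>>O=[C:11]=[O:2].C[c:4]1[cH:7][cH:1][cH:10][c:6](C(F)(F)F)[c:5]1C=O` and what barrier that step has. In the reactant `C[C:4]1=[C:5](C=O)[C@:6]2(C(F)(F)F)[CH:10]=[CH:1][C@H:7]1[O:2][C:11]2=O`, C6 carries the trifluoromethyl group and C5, next to it, carries a formyl group, while C4 carries a methyl group. C7, C1 and C10 each carry one hydrogen. C6 and C7 are the two bridgeheads, and three bridges join them: the double bond C5-C4, the double bond C10-C1, and a lactone bridge in which the carbonyl carbon C11 is bound to C6 and the ring oxygen O2 is bound to C7.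

As drawn, from left to right, this step is a retro-Diels-Alder loss of carbon dioxide from the bicyclic adduct of a 2-pyrone and an alkyne.

Two bonds break, C6-C11 and C7-O2, and these are the two bonds that tie the lactone bridge to the bridgeheads. C6-C11 is a carbon-carbon bond and C7-O2 is a carbon-oxygen bond. C11 leaves with O2 and its carbonyl oxygen as `O=[C:11]=[O:2]`, and O2-C11, drawn single in the reactant, rises to a double bond. The six carbons that remain, C4, C5, C6, C10, C1 and C7, make up the benzene ring of `C[c:4]1[cH:7][cH:1][cH:10][c:6](C(F)(F)F)[c:5]1C=O`. C6-C10, C6-C5, C1-C7 and C7-C4 are drawn single in the reactant and gain double-bond character. C10-C1 and C5-C4 are the two carbon-carbon double bonds of the reactant, and each ends as a bond of the new ring.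

One level serves throughout, B3LYP-D3(BJ)/def2-SVP, and the energies are electronic; each barrier stands above the reactant at its lowest located minimum; the structures are the gas-phase ones throughout, and a solvent model is laid on them in single-point calculations. From the gas phase to a conductor-like polarizable continuum model of acetonitrile this step's barrier goes from 17.2 kcal/mol to 16.9 kcal/mol; the shift with the change of medium is -0.3 kcal/mol. Across the 367 steps counted in this class, the median shift of the barrier is -1.0 kcal/mol; eight of ten lie between -1.8 kcal/mol and -0.2 kcal/mol; this step belongs to those counted and lies within that span. Where a further step of this class comes in, take 1.0 kcal/mol off its barrier in the gas phase to estimate the one in the conductor-like model of acetonitrile; the margin on that is 0.8 kcal/mol, the farthest that the span runs from its median; the margin speaks of the shift alone and leaves open whether the continuum model is right; the margin of this class is larger than half of its median shift (0.8 kcal/mol against 1.0 kcal/mol): in eight of ten counted steps the barrier shifts the same way, by -1.8 kcal/mol at one end and -0.2 kcal/mol at the other. Taking this step as the case, 17.2 kcal/mol less 1.0 kcal/mol is 16.2 kcal/mol, beside 16.9 kcal/mol computed in the conductor-like model of acetonitrile, a distance of 0.7 kcal/mol, inside the margin; with nothing taken off the gap would be 0.3 kcal/mol: on this step the rule does worse than leaving the barrier as it is.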